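`C[N-:7][N+:1]#[C:2]C(F)(F)F.C1[CH:8]=[CH:6]1>>C[N:7]1[N:1]=[C:2](C(F)(F)F)[C@H:8]2C[C@@H:6]12`

`C[N-:7][N+:1]#[C:2]c1ccc(F)cc1.C1[CH:8]=[CH:6]1>>C[N:7]1[N:1]=[C:2](c2ccc(F)cc2)[C@H:8]2C[C@@H:6]12`

The pair shown is made of two reactions of a single class: each time, from left to right as drawn, a 1,3-dipolar cycloaddition of a nitrile imine to an alkene.

Both the trifluoromethyl member and the 4-fluorophenyl member have the same alkene on the left-hand side, the three-membered carbon ring `[CH:6]1=[CH:8]C1`, with its double bond between C8 and C6 and a methylene carbon as the third ring atom. The other molecule on that side is in each case a nitrile imine, an open chain in which a methyl group sits on N7, N7 carries a formal negative charge, N1 carries a formal positive charge, and N1 is triply bonded to C2. The right-hand side of each reaction is one molecule with two fused rings: a five-membered ring of N7, N1, C2, C8 and C6, and the three-membered ring, which shares the C8-C6 bond with it. Two bonds are new there, C2-C8 and N7-C6. The C8-C6 double bond drops to a single bond, the C2-N1 triple bond becomes a double bond, and the formal charges on N7 and N1 are gone. The one group that is changed stands on C2, an atom whose bonds change, on both sides. In the trifluoromethyl member it is a carbon bearing three fluorine atoms; in the 4-fluorophenyl member it is a benzene ring bonded to C2, with the fluorine on the ring carbon opposite that bond.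

What is compared throughout is the electronic reaction energy in the gas phase; the same structures, those optimised at B3LYP-D3(BJ)/def2-SVP, are used at both levels; for both members the reaction energy is taken between the separate, relaxed molecules of the two sides, right-hand side less left-hand side; reaction energies are ranked with their signs, the more negative being the lower, and not ranked at 1.0 kcal/mol or less apart. The trifluoromethyl member's reaction energy at B3LYP/def2-SVP amounts to -90.6 kcal/mol, the 4-fluorophenyl member's to -86.5 kcal/mol; the two differ by 4.1 kcal/mol, with the trifluoromethyl member the lower. The reaction energies at B3LYP-D3(BJ)/def2-SVP are -96.7 kcal/mol (the trifluoromethyl member) and -93.3 kcal/mol (the 4-fluorophenyl member); the difference comes to 3.4 kcal/mol, and the lower value belongs to the trifluoromethyl member. On paper, the 4-fluorophenyl member's reaction forwards and the trifluoromethyl member's backwards add up to an exchange, whose energy is the 4-fluorophenyl member's reaction energy less the trifluoromethyl member's. As the level changes, the trifluoromethyl member's reaction energy shifts by -6.1 kcal/mol, the 4-fluorophenyl member's by -6.8 kcal/mol; with its sign, the difference is +4.1 kcal/mol before and +3.4 kcal/mol after the change, 0.7 kcal/mol apart. From 213 reactions of this class 178 pairs were formed and counted: the median shift of a reaction energy is 7.6 kcal/mol in size, the median change of a difference 0.6 kcal/mol; eight in ten differences change by 1.2 kcal/mol or less; of 124 pairs with a lower member at B3LYP/def2-SVP, that member is still the lower at B3LYP-D3(BJ)/def2-SVP in 110, the other one in 2, and the call is too close in 12; this pair was itself counted for the class. On a further pair from this class, the difference at B3LYP/def2-SVP is kept as the estimate at B3LYP-D3(BJ)/def2-SVP, with 1.2 kcal/mol either way covering eight cases out of ten; the lower member stays the lower in 110 of 124 pairs that can be ranked; for a single reaction energy the median shift is 7.6 kcal/mol: at least twice a difference's 0.6 kcal/mol; the accuracy of either level is not what these counts test. This pair: a change of 0.7 kcal/mol in the difference, within the 1.2 kcal/mol that covers eight pairs in ten; the ranking is the same both times: the trifluoromethyl member lies lower at B3LYP/def2-SVP and at B3LYP-D3(BJ)/def2-SVP.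

How often such an estimate holds was counted on some computed cases of the class; for further cases it may hold less often.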